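Start with the atoms. Here is the step as drawn: `CCC[C:3]#[N+:6][S-:2].c1cc([C:4]#[CH:5])ccn1>>CCC[c:3]1[n:6][s:2][c:4](-c2ccncc2)[cH:5]1`

I read the left side from the chain inward. C3 carries a propyl chain. C3 is triply bonded to N6, and N6 bears the positive charge. N6 is bonded to S2, and S2 bears the negative charge. I now have a linear-drawn chain of three atoms with carbon at one end and sulfur at the other. Next the alkyne. C4 carries the pyridine ring, attached at the ring carbon opposite the ring nitrogen. C5 is the terminal carbon and carries one hydrogen.

The step drawn here, read from left to right, is a 1,3-dipolar cycloaddition of a nitrile sulfide to an alkyne.

Now the right side. C3-C5 forms. S2-C4 forms. I note the pairing: the sulfur end meets the carbon with the pyridine ring, and the carbon with the propyl chain meets the terminal carbon. C3-N6 and C5-C4 stand as triple bonds on the left and as ring bonds on the right. The product has a new five-membered ring, with sulfur and nitrogen as neighbours in it. The propyl chain and the pyridine ring both stay where they were.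

One saddle point lies between these two sides. It was optimised at B3LYP-D3(BJ)/def2-SVP, and so were the minima on both sides. I keep those structures throughout. Every other level here is a single point on them. That leaves three questions. How far does the barrier shift at each other level? How high is it at each level? And what is the reaction energy at each?

What follows is electronic energy at B3LYP-D3(BJ)/def2-SVP in the gas phase wherever nothing else is named, with each barrier counted from the separated molecules.

I take the basis set step now, keeping the functional. In electronic energy in the gas phase, the change from B3LYP-D3(BJ)/def2-SVP to B3LYP-D3(BJ)/def2-TZVP//B3LYP-D3(BJ)/def2-SVP raises the barrier, counted from the separated molecules, by 2.6 kcal/mol. Next I keep the basis set and change the functional. In electronic energy in the gas phase, the change from B3LYP-D3(BJ)/def2-SVP to PBE0-D3(BJ)/def2-SVP//B3LYP-D3(BJ)/def2-SVP moves the barrier, counted from the separated molecules, by 0.3 kcal/mol, which counts as about the same.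

With both shifts written down, I turn to the barriers themselves. With the saddle point and the minima on both sides kept as optimised at B3LYP-D3(BJ)/def2-SVP, the barrier in electronic energy above the separated molecules in the gas phase comes to 5.3 kcal/mol at B3LYP-D3(BJ)/def2-SVP, 7.9 kcal/mol at B3LYP-D3(BJ)/def2-TZVP and 5.0 kcal/mol at PBE0-D3(BJ)/def2-SVP.

One question is left, and it concerns the two ends of the path. The calculation assigns the step a reaction energy of -80.7 kcal/mol in electronic energy between the separate, relaxed molecules of the two sides at B3LYP-D3(BJ)/def2-SVP in the gas phase. Next comes a reaction energy of -77.7 kcal/mol in electronic energy between the separate, relaxed molecules of the two sides at B3LYP-D3(BJ)/def2-TZVP//B3LYP-D3(BJ)/def2-SVP in the gas phase. I set down, for the remaining level, a reaction energy of -90.9 kcal/mol in electronic energy between the separate, relaxed molecules of the two sides at PBE0-D3(BJ)/def2-SVP//B3LYP-D3(BJ)/def2-SVP in the gas phase.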